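`CO[C:5]([O:9][CH2:4][C:3](Oc1ccccc1)=[CH2:7])=[CH2:1]`

C5 carries a methoxy group, is bonded to O9 and is joined by a double bond to the methylene carbon C1. O9 links C5 to the methylene carbon C4, and C4 sits on C3, which bears a phenoxy group and a double bond to the methylene end C7. Neither C1 nor C7 carries a substituent other than hydrogen. The step as drawn is `CO[C:5]([O:9][CH2:4][C:3](Oc1ccccc1)=[CH2:7])=[CH2:1]>>CO[C:5](=[O:9])[CH2:1][CH2:7][C:3](Oc1ccccc1)=[CH2:4]`. C1-C7 forms and O9-C4 breaks, while C5-O9 rises to a double bond, C4-C3 rises to a double bond, C1-C5 drops to a single bond and C3-C7 drops to a single bond. In the product C5 belongs to an ester group and C3 keeps the phenoxy group. The step drawn here, read from left to right, is a Claisen-type [3,3]-sigmatropic rearrangement of an allyl vinyl or allyl aryl ether, sulfide or amine.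

From these groups one would expect the methoxy group to lower the barrier. The forecaster reasoned that the emerging carbonyl group would be stabilised by the methoxy group. The lone pair of that group should also feed positive character on C5 as O9 lets go of C4. The forecaster argued that the phenoxy group on C3 would stabilise an allyl fragment with partial positive charge, but this is probably mistaken, as the group sits on the middle carbon of that fragment, where its lone pair cannot delocalise the charge. The forecaster concluded that O9-C4 should be further along in breaking than C1-C7 in forming. The forecaster assumed that the boat arrangement of the ring would cost energy against the chair. The forecaster judged that the two donor groups would still keep the barrier moderate. The transition state should lie roughly midway between reactant and product, and the path should run in a single concerted stage with no intermediate.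

For the numbers that come, here the level is B3LYP-D3(BJ)/def2-SVP in the gas phase, energies are told in electronic energy and a barrier is measured from the minimum at the reactant end of the path, save where something else is named. In the same way, by bond order is meant the Wiberg bond order in the IAO basis, by charge the IAO charge. Where does the transition state lie? The transition state lies at 35% of the stretch of the path in which the bonds change. In the calculation, the pair to look at there is C1-C7 with O9-C4: 35% of the way along the stretch of the path in which the bonds change, the electronic energy at B3LYP-D3(BJ)/def2-SVP in the gas phase lies 21.3 kcal/mol above the minimum at the reactant end of the path; C1-C7 measures 2.54 Å (bond order 0.24), O9-C4 measures 1.91 Å (0.45). The blind forecast that the transition state would be central does not hold: early or late is judged here by the bond orders: on average the two forming and breaking bonds have come 38% of their way at the transition state (early under 40%, late over 60%), which makes it early; the place on the way, in per cent of the stretch, is a second measure.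

How high is the climb? The calculation gives a 28.4 kcal/mol barrier above the minimum at the reactant end of the path, in electronic energy at ωB97M-V/def2-TZVP//B3LYP-D3(BJ)/def2-SVP in the gas phase. Beside it stands a 21.3 kcal/mol barrier above the minimum at the reactant end of the path, in electronic energy at B3LYP-D3(BJ)/def2-SVP in the gas phase. The blind forecast of 25.0 kcal/mol for the barrier in electronic energy above the minimum at the reactant end of the path at B3LYP-D3(BJ)/def2-SVP in the gas phase lies 3.7 kcal/mol over the calculated value.

Do the bonds change together or one after the other? The blind forecast that O9-C4 would change before C1-C7 along the path holds: along the path C1-C7 lags behind O9-C4. O9-C4 is half changed at 34% of the stretch of the path in which the bonds change, and C1-C7 is half changed at 54% of that stretch. The blind forecast that the path would run in one stage holds: along the path the bonds change in one stage.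

Next the eye goes to C1-C7 and O9-C4 once more: 97% of the way along the stretch of the path in which the bonds change, the electronic energy at B3LYP-D3(BJ)/def2-SVP in the gas phase lies 16.2 kcal/mol below the minimum at the reactant end of the path; C1-C7 measures 1.71 Å (bond order 0.91), O9-C4 measures 2.45 Å (0.03). At 97% of that stretch the path is not yet at its end: the energy there lies 20.7 kcal/mol above the minimum at the product end of the path. The step carries a -36.9 kcal/mol reaction energy between the minima at the two ends of the path, in electronic energy at B3LYP-D3(BJ)/def2-SVP in the gas phase.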